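Student: Which bonds have to be made and broken in `CC(=O)[N-:4]/[N+:1](C)=[N:6]/C.C/[CH:3]=[CH:8]/CC#N>>CC(=O)[N:4]1[N:1](C)[N:6](C)[C@H:8](CC#N)[C@H:3]1C`, and what is each molecule in it?

Tutor: Two bonds have to be made, N6-C8 and N4-C3, and no bond is drawn as breaking outright. As drawn, from left to right, this step is a 1,3-dipolar cycloaddition of an azimine to an alkene.

Take the left side of the arrow. The azimine `C/[N:6]=[N+:1](\C)[N-:4]C(C)=O` is a chain of three nitrogens, N4, N1 and N6. N4 carries the negative formal charge and an acetyl group. N1 carries the positive formal charge and a methyl group, and it is double-bonded to N6, which bears the other methyl group. The alkene `C/[CH:3]=[CH:8]/CC#N` has its trans double bond between C3 and C8: C3 bears a methyl group and a hydrogen, and C8 bears a cyanomethyl group and a hydrogen.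

On the right side stands `CC(=O)[N:4]1[C@H:3](C)[C@@H:8](CC#N)[N:6](C)[N:1]1C`, a neutral five-membered ring of N4, N1, N6, C8 and C3. N6-N1 drops to a single bond, and C8-C3 drops to a single bond. The formal charges on N4 and N1 are gone. C3 and C8 are now stereocentres, each with its configuration drawn.

Only the level of the energy changes: the geometries are those of B3LYP-D3(BJ)/def2-SVP; each reaction energy is taken between the separate, relaxed molecules of the two sides; the comparison is of electronic energies in the gas phase. This step's reaction energy is -48.0 kcal/mol at B3LYP-D3(BJ)/def2-SVP and -49.7 kcal/mol at ωB97M-V/def2-TZVP: a shift of -1.7 kcal/mol. Among the 232 steps counted for this class, the same change of level shifts the reaction energy by -1.5 kcal/mol in the median, by -2.9 kcal/mol to -0.2 kcal/mol in eight of ten; this step is among those counted and lies inside that span. On a further step of the class, take 1.5 kcal/mol off the value at B3LYP-D3(BJ)/def2-SVP, and the result estimates its reaction energy at ωB97M-V/def2-TZVP, give or take 1.4 kcal/mol, that span's farthest reach from its median; what the margin covers is the shift's spread among the counted steps, not the error of either level. On this step: -48.0 kcal/mol less 1.5 kcal/mol gives -49.5 kcal/mol; the calculation at ωB97M-V/def2-TZVP has -49.7 kcal/mol, 0.2 kcal/mol away, inside the margin.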